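In `[CH3:1][OH:6].CC(C)(Cl)[CH:5]=[O:3]>>[CH2:1]=[O:6].CC(C)(Cl)[CH2:5][OH:3]`, C5 is an aldehyde carbon: it carries O3 by a double bond, one hydrogen and a neighbouring carbon that bears a chlorine and two methyl groups. On the other partner, C1 carries three hydrogens, among them H1, and the oxygen O6, and O6 carries H6. Two hydrogens change partners: H1 leaves C1 for C5, and H6 leaves O6 for O3. Two bonds form, H1-C5 and H6-O3, and two break, H1-C1 and O6-H6. On the product side as drawn, C1-O6 rises to a double bond and C5-O3 drops to a single bond. The step drawn here, read from left to right, is an uncatalysed transfer of two hydrogens from an alcohol to a carbonyl group.

What stays open is the height of the saddle point that links the two sides, and what such a height refers to. How high does it stand? From which starting point is it counted? How far does the number move when the level of theory changes on the same geometries, and how far when a continuum medium enters?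

Unless something else is named, an energy here is an electronic energy at ωB97M-V/def2-TZVP on geometries from B3LYP-D3(BJ)/def2-SVP in the gas phase and a barrier is counted from the separated molecules. The calculation finds a barrier of 28.2 kcal/mol at ωB97M-V/def2-TZVP//B3LYP-D3(BJ)/def2-SVP in the gas phase, in electronic energy, above the separated molecules for this transfer. The reactant end of the path, however, is a minimum that holds the two partners as a complex, and that minimum is a starting point of its own. For the same saddle point there is also a barrier of 34.0 kcal/mol at ωB97M-V/def2-TZVP//B3LYP-D3(BJ)/def2-SVP in the gas phase, in electronic energy, above the complex of the two partners. How far apart do the two zeros lie on the level used for the geometries? Counted from the complex of the two partners the barrier in electronic energy at B3LYP-D3(BJ)/def2-SVP in the gas phase is 10.8 kcal/mol higher than counted from the separated molecules. The depth of the complex is no sharp number here: in a double-zeta basis close partners borrow each other's basis functions, and that lowers both the complex and the transition state by a few kcal/mol against the separated molecules.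

The next thing to vary is the level of theory, with every structure left as it stands. Side by side, with the saddle point and the minima on both sides kept as optimised at B3LYP-D3(BJ)/def2-SVP, the barrier in electronic energy above the separated molecules in the gas phase comes to 19.4 kcal/mol at B3LYP-D3(BJ)/def2-SVP, 27.1 kcal/mol at M06-2X/6-311+G(d,p), 17.1 kcal/mol at PBE0-D3(BJ)/def2-SVP, 21.4 kcal/mol at PBE0-D3(BJ)/def2-TZVP and 28.2 kcal/mol at ωB97M-V/def2-TZVP. Each of these can also be read as a shift against the level of the geometries. In the first comparison, with B3LYP-D3(BJ)/def2-SVP as the reference, M06-2X/6-311+G(d,p)//B3LYP-D3(BJ)/def2-SVP gives a barrier, counted from the separated molecules, that is 7.7 kcal/mol higher, in electronic energy in the gas phase. In the second, with B3LYP-D3(BJ)/def2-SVP as the reference, PBE0-D3(BJ)/def2-SVP//B3LYP-D3(BJ)/def2-SVP gives a barrier, counted from the separated molecules, that is 2.3 kcal/mol lower, in electronic energy in the gas phase. In the third, with B3LYP-D3(BJ)/def2-SVP as the reference, PBE0-D3(BJ)/def2-TZVP//B3LYP-D3(BJ)/def2-SVP gives a barrier, counted from the separated molecules, that is 2.0 kcal/mol higher, in electronic energy in the gas phase.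

Two solvents, each under two continuum models, make up the last comparison. For the first solvent, going from the gas phase to a conductor-like polarizable continuum model of acetonitrile at B3LYP-D3(BJ)/def2-SVP, in electronic energy, raises the barrier, counted from the separated molecules, by 2.6 kcal/mol, and going from the gas phase to the SMD (solvation model based on density) continuum model of acetonitrile at B3LYP-D3(BJ)/def2-SVP, in electronic energy, raises the barrier, counted from the separated molecules, by 1.6 kcal/mol. For the second solvent, going from the gas phase to a conductor-like polarizable continuum model of toluene at B3LYP-D3(BJ)/def2-SVP, in electronic energy, raises the barrier, counted from the separated molecules, by 1.4 kcal/mol, and going from the gas phase to the SMD (solvation model based on density) continuum model of toluene at B3LYP-D3(BJ)/def2-SVP, in electronic energy, moves the barrier, counted from the separated molecules, by 0.9 kcal/mol: the two values count as about the same.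

What remains is where the step leads: the far end of the path holds `C=O` and `CC(C)(Cl)CO`. The step has a reaction energy of 5.1 kcal/mol at B3LYP-D3(BJ)/def2-SVP in the gas phase, in electronic energy, between the minima at the two ends of the path. It also has a reaction energy of 2.9 kcal/mol at ωB97M-V/def2-TZVP//B3LYP-D3(BJ)/def2-SVP in the gas phase, in electronic energy, between the minima at the two ends of the path.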